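On the drawing, `c1cc([C:6](COC/[CH:3]=[CH:2]/[CH:8]=[CH2:7])=[CH2:4])co1>>c1cc([C@:6]23COC[C@H:3]2[CH:2]=[CH:8][CH2:7][CH2:4]3)co1`, the groups at the reacting carbons can be read straight off. C6 carries a furan ring, joined through a ring carbon that is not next to the ring oxygen. C6 also carries a methylene group that leads to an ether oxygen, and it is double-bonded to C4, a bare methylene end with two hydrogens. C3 carries one hydrogen and the second methylene group of the ether link, so C3 and C6 are tied to each other through three atoms: methylene, oxygen, methylene. C3 is double-bonded to C2, C2 is singly bonded to C8, and C8 is double-bonded to C7, another bare methylene end. C2 and C8 each carry one hydrogen and nothing else.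

As drawn, from left to right, this step is an intramolecular Diels-Alder reaction.

The starting material, `[CH2:7]=[CH:8]/[CH:2]=[CH:3]/COC[C:6](=[CH2:4])c1ccoc1`, has one ring, the furan, and an open chain. The four carbons C3, C2, C8 and C7 make up the diene, and C6 and C4 make up the alkene partner, so both partners sit in the same molecule. Two bonds form: C7-C4 and C3-C6. C8-C2 rises to a double bond, while C7-C8, C2-C3 and C4-C6 each drop to a single bond.

The product is `[CH:8]1=[CH:2][C@@H:3]2COC[C@:6]2(c2ccoc2)[CH2:4][CH2:7]1`. Carbons C3, C2, C8, C7, C4 and C6 make a six-membered ring, and its one double bond is C8-C2. The new C7-C4 bond joins the two former methylene ends, which now stand side by side in that ring. C3, C6, the two methylene groups and the ether oxygen make a five-membered ring. The two rings share the new C3-C6 bond. C6 now has four carbon neighbours, one of them in the furan ring, and C3 keeps its hydrogen. All the bonds of the furan ring are drawn alike on both sides. In the calculation the saddle point is cis: the two rings meet at C3-C6, and the two atoms on these carbons that lie in neither ring are on the same side of that bond.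

Counted from the minimum at the reactant end of the path, the energies are electronic, at B3LYP-D3(BJ)/def2-SVP in the gas phase; how far a bond has come is measured by the share made of its change in Wiberg bond order from end to end of the path. The step has a barrier of 17.5 kcal/mol and a reaction energy of -34.9 kcal/mol. The saddle point has C7-C4 at 2.12 Å (bond order 0.45) and C3-C6 at 2.41 Å (bond order 0.25). The 342 steps of its class, computed alike, have a median of 35% for how far the two forming bonds have come at the saddle point, and eight of ten lie between 33% and 37%; here it is 35% on the mean: this step lies inside that span. Of these steps the half with a reaction energy of -36.4 kcal/mol or under has its saddle points at a median of 34%, the other half at 36%: in this class the bonds have come less far at the saddle points of the more downhill steps; this step is of the less downhill half. Beside two other classes computed alike, from the most downhill on, each with its median reaction energy and the median of how far the bonds have come at its saddle points: this step's class, 342 steps: -36.4 kcal/mol, 35%; a 1,3-dipolar cycloaddition of a nitrile oxide to a carbonyl group, 72 steps: -27.9 kcal/mol, 30%; a loss of carbon monoxide from a pyrrole-2,3-dione to an imidoylketene, 227 steps: +38.0 kcal/mol, 74%. In this step's class the bonds have come within 2 points of the class's median in eight of ten or more of the steps: so much to allow for on a next step of the class; less far the more downhill that next step is. At the more reliable ωB97M-V/def2-TZVP the median reaction energy for the 1,3-dipolar cycloaddition of a nitrile oxide to a carbonyl group would be about -38 kcal/mol in place of -27.9 kcal/mol. At ωB97M-V/def2-TZVP the median reaction energy for the loss of carbon monoxide from a pyrrole-2,3-dione to an imidoylketene would be about +29 kcal/mol in place of +38.0 kcal/mol.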